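Notes on this one, drawing in front of me: `C[C@H:3]1[C:7](=O)[CH:1]=[C:9]1c1ccc(Cl)cc1>>C/[CH:3]=[C:9](/c1ccc(Cl)cc1)[CH:1]=[C:7]=O`. C3 carries a methyl group and one hydrogen and is the stereocentre. Its neighbour C9 carries the para-chlorophenyl group, C1 carries one hydrogen, and C7 carries the carbonyl oxygen. The reactant is a ketone built on a four-membered carbon ring, with one double bond inside the ring. In the ring, the carbonyl carbon C7 is joined to C3 on one side and to C1 on the other, and the ring double bond runs from C1 to the aryl-bearing C9. The bond that breaks is C7-C3, and the ring opens at that point. C7-C1 rises to a double bond. C9-C3 rises to a double bond. C1-C9 drops to a single bond. The product is an open chain: C7 now bears two double bonds, one to C1 and one to its oxygen, and C3 is now a doubly bonded carbon and has stopped being a stereocentre.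

40 reactions that we have computed ourselves make up a card (a summary in numbers, counted over reactions of one class) of this reaction's class: each is, as drawn, an electrocyclic ring opening of a cyclobutenone to a vinylketene; they all start from a 4-methylcyclobutenone with a group at position 3; for each the path counted is the one that forms the new stereogenic double bond in the (E) form. At ωB97M-V/def2-TZVP//B3LYP-D3(BJ)/def2-SVP in the gas phase, all energies are electronic; a barrier counts from the minimum at the reactant end of the path. On the card the middle eight tenths of the barriers run from 28.8 kcal/mol to 32.1 kcal/mol, around a median of 31.4 kcal/mol. As an estimate for a member left out, the median of the others has a mean absolute error of 1.0 kcal/mol; for 78% of the members it lies within two kcal/mol. This reaction's own estimate, made without it, is 31.4 kcal/mol. This reaction's calculated barrier is 31.3 kcal/mol. The range of eight in ten of the card's barriers has this one inside it. At 0.1 kcal/mol too high, the estimate's miss is smaller than the card's mean error of 1.0 kcal/mol. At the saddle point, C7-C3 spans 2.09 Å to 2.14 Å over the card's middle eight tenths, is estimated at 2.11 Å and calculated at 2.11 Å.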